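Start at the reactant end of the path, with the structure as drawn: `C=C(C)[N+:8](C)([C-:4](C)C)[CH3:3]`. What can be trusted here without any calculation? Only the connectivity. N8 carries a formal positive charge and four carbon substituents: the methyl carbon C3, a second methyl group, C4, and a propenyl group joined through its middle carbon, which holds the carbon-carbon double bond and a methyl group of its own. C4 is a neighbour of N8. It carries a formal negative charge and two methyl groups. C3 is bonded to N8 and has no bond to C4.

The reaction as drawn is `C=C(C)[N+:8](C)([C-:4](C)C)[CH3:3]>>C=C(C)[N:8](C)[C:4](C)(C)[CH3:3]`. Compare the two sides atom by atom. On the right, N8 has three carbon substituents and no formal charge. C4 has no formal charge either, and it now holds three methyl groups and N8. Two bonds are involved: C4-C3 forms and C3-N8 breaks. The neutral product is `C=C(C)[N:8](C)[C:4](C)(C)[CH3:3]`, and the methyl group C3 has moved from N8 to the neighbouring C4.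

The drawing shows the two ends and nothing between them, and a sceptic wants the open matters stated plainly. How high is the barrier? Where on the path does the transition state lie? Do C4-C3 and C3-N8 change together, or one after the other? How far apart in energy do the two ends of the path stand?

Any figure needs its terms. What follows is electronic energy at B3LYP-D3(BJ)/def2-SVP in the gas phase wherever nothing else is named, with each barrier counted from the minimum at the reactant end of the path. Likewise, the bond orders are of Wiberg's kind, in the IAO basis and the charges are IAO charges.

The atom to watch is C3, with its two partners N8 and C4. The stretch in which the bonds change offers a point near its start. In the calculation, at 6% of the stretch of the path in which the bonds change the electronic energy at B3LYP-D3(BJ)/def2-SVP in the gas phase is 27.2 kcal/mol above the minimum at the reactant end of the path, with C4-C3 at 2.19 Å (bond order 0.07), C3-N8 at 1.63 Å (0.89).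

Now look for the saddle point of the energy. Where does it stand? The transition state lies at 44% of the stretch of the path in which the bonds change. C3 stands between N8 and C4 in that structure: at 44% of the stretch of the path in which the bonds change the electronic energy at B3LYP-D3(BJ)/def2-SVP in the gas phase is 40.4 kcal/mol above the minimum at the reactant end of the path, with C4-C3 at 2.11 Å (bond order 0.41), C3-N8 at 1.83 Å (0.53).

The point at 44% of that stretch is not the path's end: its energy stands 111.7 kcal/mol above the minimum at the product end of the path. Then comes a reaction energy in electronic energy between the minima at the two ends of the path at B3LYP-D3(BJ)/def2-SVP in the gas phase that comes to -71.3 kcal/mol.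

How is the position of the transition state to be graded, going by the bonds themselves? Judged by how far the bond changes have come, the transition state is central. What does the passage cost? The climb comes out as a barrier in electronic energy above the minimum at the reactant end of the path at B3LYP-D3(BJ)/def2-SVP in the gas phase that comes to 40.4 kcal/mol. Beside it stands a barrier in electronic energy above the minimum at the reactant end of the path at ωB97M-V/def2-TZVP//B3LYP-D3(BJ)/def2-SVP in the gas phase that comes to 44.3 kcal/mol.

The question of sequence needs a measure for each bond on its own. Where does each one reach the midpoint of its change? C4-C3 is half changed at 51% of the stretch of the path in which the bonds change, and C3-N8 is half changed at 47% of that stretch. How many stages does the path have, then? Along the path the bonds change in one stage.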